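Take a look at the reaction as drawn: `C=CC[N+:5](=[CH2:8])[O-:9].CCO[C:7]#[CH:4]>>C=CC[N:5]1[CH2:8][CH:4]=[C:7](OCC)[O:9]1`. Start with what sits on the reacting atoms. In `C=CC[N+:5](=[CH2:8])[O-:9]`, the nitrogen N5 carries a formal plus charge and has three neighbours: an allyl group, the methylene carbon C8, joined by a double bond, and the oxygen O9, which carries a formal minus charge. What does C8 bear besides N5? Two hydrogens. Now the partner, `[CH:4]#[C:7]OCC`. Here C4 and C7 are joined by a triple bond, C4 carries one hydrogen, and C7 carries an ethoxy group through that group's oxygen.

The step drawn here, read from left to right, is a 1,3-dipolar cycloaddition of a nitrone to an alkyne.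

Which bonds have to change? Look at the ends of the two reacting units. C8 and O9 are the ends of the three-atom chain through N5, and C4 and C7 are the ends of the triple bond. Two bonds form. C8-C4 joins the methylene carbon to the alkyne carbon with the hydrogen, and O9-C7 joins the oxygen to the alkyne carbon with the ethoxy group. C8-N5 drops to a single bond, and C4-C7 goes from a triple to a double bond.

And the allyl group? It stays on N5 with its carbon-carbon double bond as drawn, and the ethoxy group stays on C7. What is new in the product? A ring of five atoms, N5, C8, C4, C7 and O9, with no formal charge on N5 or O9. C7 now bears two oxygens, O9 and that of the ethoxy group.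

Both barriers are electronic energies in the gas phase, counted from the separated molecules, on geometries from B3LYP-D3(BJ)/def2-SVP. Between B3LYP-D3(BJ)/def2-SVP and B3LYP-D3(BJ)/def2-TZVP this step's barrier moves by +5.0 kcal/mol: from 4.3 kcal/mol to 9.3 kcal/mol. The 194 steps of its class computed alike show +4.6 kcal/mol in the median for that change, eight of ten between +3.8 kcal/mol and +5.4 kcal/mol: this step lies inside that span. In eight of ten or more of these steps the class's median, added to the barrier at B3LYP-D3(BJ)/def2-SVP, gave the barrier at B3LYP-D3(BJ)/def2-TZVP to within 0.8 kcal/mol: on a next step of the class computed alike allow for that much. For this step too the sum came within the allowance: 8.9 kcal/mol, 0.4 kcal/mol from its barrier at B3LYP-D3(BJ)/def2-TZVP; taken as it is, the barrier at B3LYP-D3(BJ)/def2-SVP misses that at B3LYP-D3(BJ)/def2-TZVP by 5.0 kcal/mol; this step is itself among the 194 steps counted.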